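Which bonds come apart in this ring, and what stands on each side of the step?

Look at the drawing, `CC(=O)OCC(C)(C)[c:5]1[n:2][s:6][c:3](=O)[o:4]1>>CC(=O)OCC(C)(C)[C:5]#[N+:2][S-:6].O=[C:3]=[O:4]`, and start with the groups at the reacting atoms: C5 bears a carbon that carries two methyl groups and a methylene group, and the methylene group ends in an acetate ester. The step drawn here, read from left to right, is a loss of carbon dioxide from a 1,3,4-oxathiazol-2-one to a nitrile sulfide.

The reactant is a five-membered ring. Going round from C5, its atoms are N2, S6, C3 and O4, and O4 closes back onto C5. C3 carries a carbonyl oxygen outside the ring and is bonded to S6 and O4 as well. S6 has no substituent beyond its two ring neighbours.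

On the product side stand two separate molecules. One is carbon dioxide, `O=[C:3]=[O:4]`, made of C3, O4 and the former carbonyl oxygen. The other is the open chain `CC(=O)OCC(C)(C)[C:5]#[N+:2][S-:6]`, in which C5 is triple-bonded to N2 and S6 is the terminal atom; N2 carries a formal positive charge and S6 a formal negative one.

Two bonds break: C5-O4 and S6-C3. No pair of atoms is newly bonded. C3-O4 rises to a double bond. C5-N2, written as a double bond in the ring, is a triple bond in the product.

All energies are electronic energies in the gas phase; the geometries come from B3LYP-D3(BJ)/def2-SVP and stay the same at both levels; a reaction energy is the difference between the separate, relaxed molecules of the two sides. From B3LYP/def2-SVP to B3LYP-D3(BJ)/def2-SVP this step's reaction energy goes from 11.5 kcal/mol to 17.5 kcal/mol; that is a shift of +6.0 kcal/mol. Over 261 counted steps of this class, shifts run from +4.5 kcal/mol to +5.3 kcal/mol in eight cases of ten, with a median of +4.8 kcal/mol; this step, one of those counted, lies over that span. On a further step of the class, add 4.8 kcal/mol to its reaction energy at B3LYP/def2-SVP to estimate the one at B3LYP-D3(BJ)/def2-SVP, with a margin of 0.5 kcal/mol, as far as that span reaches from the median; the margin is on the shift between the two levels alone, not on how accurate either level is. On this step: 11.5 kcal/mol plus 4.8 kcal/mol gives 16.3 kcal/mol; the value computed at B3LYP-D3(BJ)/def2-SVP is 17.5 kcal/mol, a gap of 1.2 kcal/mol, outside the margin.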